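A: Start from the bonds that have to be made and broken in `CS[C:3](=[S:2])[O:6][C@H:9](C=O)[CH:4](C)C>>CS[C:3]([SH:2])=[O:6].C[C:4](C)=[CH:9]C=O`. H4-S2 forms. H4-C4 breaks. C9-O6 breaks. The step drawn here, read from left to right, is a Chugaev elimination.

B: What changes in the drawing besides those three?

A: O6-C3 rises to a double bond, C3-S2 drops to a single bond and C4-C9 gains double-bond character.

B: And the shape at the saddle point?

A: There the reacting atoms form a ring of six atoms. The shape is s-trans: the non-reacting carbonyl group on C9 has its oxygen on the side of its bond to C9 away from the forming double bond C4-C9.

B: Which level found that structure?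

A: B3LYP-D3(BJ)/def2-SVP, in the gas phase. It optimised the saddle point and the minima on both sides, and every other level is a single point on those structures.

B: Two things are open, then. How high is the barrier at each level, and how far does each value stand from the one at the geometry's own level?

A: Unless something else is named, an energy here is an electronic energy at B3LYP-D3(BJ)/def2-SVP in the gas phase and a barrier is counted from the reactant at its lowest located minimum. On that footing the step needs a barrier of 37.6 kcal/mol above the reactant at its lowest located minimum, in electronic energy at B3LYP-D3(BJ)/def2-SVP in the gas phase.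

B: And the single points?

A: The first of them gives a barrier of 38.1 kcal/mol above the reactant at its lowest located minimum, in electronic energy at B3LYP/6-31G(d)//B3LYP-D3(BJ)/def2-SVP in the gas phase. Then comes a barrier of 38.2 kcal/mol above the reactant at its lowest located minimum, in electronic energy at B3LYP/def2-SVP//B3LYP-D3(BJ)/def2-SVP in the gas phase.

B: The remaining levels?

A: One of them has a barrier of 43.8 kcal/mol above the reactant at its lowest located minimum, in electronic energy at M06-2X/6-311+G(d,p)//B3LYP-D3(BJ)/def2-SVP in the gas phase. The next gives a barrier of 40.4 kcal/mol above the reactant at its lowest located minimum, in electronic energy at ωB97X-D/6-311+G(d,p)//B3LYP-D3(BJ)/def2-SVP in the gas phase. The last single point comes to a barrier of 41.5 kcal/mol above the reactant at its lowest located minimum, in electronic energy at ωB97X-D/def2-TZVP//B3LYP-D3(BJ)/def2-SVP in the gas phase.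

B: What separates the two sides of the drawn reaction, the reactant and the pair of products?

A: The calculation has a reaction energy that comes to 6.1 kcal/mol between the separate, relaxed molecules of the two sides, in electronic energy at B3LYP-D3(BJ)/def2-SVP in the gas phase. Beside it stands a reaction energy that comes to 1.3 kcal/mol between the separate, relaxed molecules of the two sides, in electronic energy at B3LYP/6-31G(d)//B3LYP-D3(BJ)/def2-SVP in the gas phase. Next is a reaction energy that comes to -0.9 kcal/mol between the separate, relaxed molecules of the two sides, in electronic energy at B3LYP/def2-SVP//B3LYP-D3(BJ)/def2-SVP in the gas phase. Then comes a reaction energy that comes to 7.9 kcal/mol between the separate, relaxed molecules of the two sides, in electronic energy at M06-2X/6-311+G(d,p)//B3LYP-D3(BJ)/def2-SVP in the gas phase. The fifth value is a reaction energy that comes to 4.6 kcal/mol between the separate, relaxed molecules of the two sides, in electronic energy at ωB97X-D/6-311+G(d,p)//B3LYP-D3(BJ)/def2-SVP in the gas phase. The sixth is a reaction energy that comes to 3.5 kcal/mol between the separate, relaxed molecules of the two sides, in electronic energy at ωB97X-D/def2-TZVP//B3LYP-D3(BJ)/def2-SVP in the gas phase.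

B: Back to the barrier. How far does each single point stand from the geometry's own level, taken in the same order?

A: From B3LYP-D3(BJ)/def2-SVP to B3LYP/6-31G(d)//B3LYP-D3(BJ)/def2-SVP the barrier, counted from the reactant at its lowest located minimum, moves by 0.5 kcal/mol: the two values count as about the same; both barriers are in electronic energy in the gas phase. Likewise, from B3LYP-D3(BJ)/def2-SVP to B3LYP/def2-SVP//B3LYP-D3(BJ)/def2-SVP the barrier, counted from the reactant at its lowest located minimum, moves by 0.6 kcal/mol: the two values count as about the same; both barriers are in electronic energy in the gas phase.

B: And the others?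

A: From B3LYP-D3(BJ)/def2-SVP to M06-2X/6-311+G(d,p)//B3LYP-D3(BJ)/def2-SVP the barrier, counted from the reactant at its lowest located minimum, rises by 6.2 kcal/mol; both barriers are in electronic energy in the gas phase. Next, from B3LYP-D3(BJ)/def2-SVP to ωB97X-D/6-311+G(d,p)//B3LYP-D3(BJ)/def2-SVP the barrier, counted from the reactant at its lowest located minimum, rises by 2.8 kcal/mol; both barriers are in electronic energy in the gas phase. Finally, from B3LYP-D3(BJ)/def2-SVP to ωB97X-D/def2-TZVP//B3LYP-D3(BJ)/def2-SVP the barrier, counted from the reactant at its lowest located minimum, rises by 3.9 kcal/mol; both barriers are in electronic energy in the gas phase.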